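`CC(C)(C)O/[C:6](=[CH:5]/[C:8](C)=[O:3])[CH3:2]`

Two bonds concern you today, H2-O3 and H2-C2, and you can read both off the reaction as drawn: `CC(C)(C)O/[C:6](=[CH:5]/[C:8](C)=[O:3])[CH3:2]>>CC(C)(C)O[C:6](/[CH:5]=[C:8](/C)[OH:3])=[CH2:2]`. The H2-O3 bond forms, and the H2-C2 bond breaks. H2 starts on the methyl carbon C2, which is attached to C6, and it ends on the oxygen O3, which is attached to C8. Now walk along the chain between them. C2-C6 rises to a double bond, C6-C5 drops to a single bond, C5-C8 rises to a double bond, and C8-O3 drops to a single bond.

As drawn, from left to right, this step is a [1,5] sigmatropic shift of hydrogen from a methyl group, cis to the carbonyl group, to the oxygen of an enone or enal, giving a dienol.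

How high is the barrier? And when you quote one number for it, what kind of energy is that number, and where does its count begin? Let us fix our terms: here the level is ωB97M-V/def2-TZVP//B3LYP-D3(BJ)/def2-SVP in the gas phase, energies are told in electronic energy and a barrier is measured from the reactant at its lowest located minimum, save where something else is named. The calculation gives this step a barrier of 28.8 kcal/mol in electronic energy above the reactant at its lowest located minimum at ωB97M-V/def2-TZVP//B3LYP-D3(BJ)/def2-SVP in the gas phase.

What happens at the same saddle point when you bring in zero-point energy? You then read a barrier of 26.2 kcal/mol in electronic energy with zero-point energy above the reactant at its lowest located minimum at ωB97M-V/def2-TZVP//B3LYP-D3(BJ)/def2-SVP in the gas phase. Turn to enthalpy, and the step shows a barrier of 25.5 kcal/mol in enthalpy above the reactant at its lowest located minimum at ωB97M-V/def2-TZVP//B3LYP-D3(BJ)/def2-SVP in the gas phase. Free energy comes next, and here you meet a barrier of 27.2 kcal/mol in free energy (harmonic, 1 atm) above the reactant at its lowest located minimum at ωB97M-V/def2-TZVP//B3LYP-D3(BJ)/def2-SVP in the gas phase. Change the standard state, and you have a barrier of 27.2 kcal/mol in free energy (harmonic, 1 M) above the reactant at its lowest located minimum at ωB97M-V/def2-TZVP//B3LYP-D3(BJ)/def2-SVP in the gas phase.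

What about the soft vibrations? In the treatment of low modes after Grimme, each vibration's entropy lies between that of a harmonic oscillator and that of a free rotor, the softer the vibration, the closer to the rotor, while zero-point energy and enthalpy stay harmonic. With that treatment you find a barrier of 27.0 kcal/mol in free energy (low modes after Grimme, 1 atm) above the reactant at its lowest located minimum at ωB97M-V/def2-TZVP//B3LYP-D3(BJ)/def2-SVP in the gas phase. Change the standard state once again, and the step shows a barrier of 27.0 kcal/mol in free energy (low modes after Grimme, 1 M) above the reactant at its lowest located minimum at ωB97M-V/def2-TZVP//B3LYP-D3(BJ)/def2-SVP in the gas phase.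

Shifts give you a second view of these kinds of energy. At B3LYP-D3(BJ)/def2-SVP in the gas phase, electronic energy with zero-point energy in place of electronic energy lowers the barrier, counted from the reactant at its lowest located minimum, by 2.6 kcal/mol. Likewise, at B3LYP-D3(BJ)/def2-SVP in the gas phase, free energy (low modes after Grimme, 1 M) in place of electronic energy lowers the barrier, counted from the reactant at its lowest located minimum, by 1.8 kcal/mol.

From where is all this counted? The reactant is one molecule, so no second partner enters the count. The minimum at the reactant end of the path offers a starting point of its own. Counted from there, this step shows a barrier of 28.9 kcal/mol in electronic energy above the minimum at the reactant end of the path at ωB97M-V/def2-TZVP//B3LYP-D3(BJ)/def2-SVP in the gas phase.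

Where does the step lead? It leads to `C=C(/C=C(/C)O)OC(C)(C)C`. The step has a reaction energy that comes to 14.0 kcal/mol in electronic energy between the minima at the two ends of the path at B3LYP-D3(BJ)/def2-SVP in the gas phase. The step shows a reaction energy that comes to 12.4 kcal/mol in electronic energy between the minima at the two ends of the path at ωB97M-V/def2-TZVP//B3LYP-D3(BJ)/def2-SVP in the gas phase.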